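`C/[N:9]=[C:6](C)/[C:2](N)=[CH:3]/O`

Student: If a paper quotes one barrier for this ring closure, what do I get when I ask other levels of theory about the same saddle point?

Tutor: Begin with the bonds. One new bond has to be made, C3-N9, and nothing is broken outright. In `C/[N:9]=[C:6](C)/[C:2](N)=[CH:3]/O` the imine nitrogen N9 is doubly bonded to C6, C6 is singly bonded to C2, and C2 is doubly bonded to C3, the carbon that carries the hydroxyl group. N9 and C3 are thus the two ends of a chain of four atoms. When C3-N9 forms, a ring closes and the pattern of double bonds is redrawn: C6-N9 drops to a single bond, C2-C3 drops to a single bond, and C2-C6 rises to a double bond. The result is `C[N:9]1[CH:3](O)[C:2](N)=[C:6]1C`, a four-membered ring as drawn, with the amino group still on C2, a methyl group on C6 and another on N9.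

At the saddle point the reacting atoms N9, C6, C2 and C3 form a ring of four atoms. The saddle point and the minima on both sides of it were optimised at B3LYP-D3(BJ)/def2-SVP; every other level is a single point on those structures.

That leaves your question in two parts. How high is the climb from the open chain to this saddle point? And what does each of the other levels make of it?

One convention before any energy: what follows is electronic energy at B3LYP-D3(BJ)/def2-SVP in the gas phase wherever nothing else is named, with each barrier counted from the minimum at the reactant end of the path.

For the climb, keeping the structures of the saddle point and of the minima on both sides as B3LYP-D3(BJ)/def2-SVP gave them, the barrier in electronic energy above the minimum at the reactant end of the path in the gas phase is 36.4 kcal/mol at B3LYP-D3(BJ)/def2-SVP, 36.1 kcal/mol at B3LYP/def2-SVP and 36.8 kcal/mol at M06-2X/def2-TZVP.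

What separates the two ends of the path is a matter of its own. At the geometry's own level the closure comes with a 17.9 kcal/mol reaction energy in electronic energy between the minima at the two ends of the path at B3LYP-D3(BJ)/def2-SVP in the gas phase. Next stands a 17.4 kcal/mol reaction energy in electronic energy between the minima at the two ends of the path at B3LYP/def2-SVP//B3LYP-D3(BJ)/def2-SVP in the gas phase. The third level assigns the closure a 14.2 kcal/mol reaction energy in electronic energy between the minima at the two ends of the path at M06-2X/def2-TZVP//B3LYP-D3(BJ)/def2-SVP in the gas phase.

Now set each barrier against that of the geometry's own level, in the same order. To start, going from B3LYP-D3(BJ)/def2-SVP to B3LYP/def2-SVP//B3LYP-D3(BJ)/def2-SVP, in electronic energy in the gas phase, moves the barrier, counted from the minimum at the reactant end of the path, by 0.3 kcal/mol, which counts as about the same. Then, going from B3LYP-D3(BJ)/def2-SVP to M06-2X/def2-TZVP//B3LYP-D3(BJ)/def2-SVP, in electronic energy in the gas phase, moves the barrier, counted from the minimum at the reactant end of the path, by 0.4 kcal/mol, which counts as about the same.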